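The starting materials are `C[B:2](C)[C@H:4]1[CH:6]=[CH:8][CH:5]=[C:7]1C1CC1`, the cyclopropyl member, and `C[B:2](C)[C@H:4]1[CH:6]=[CH:8][CH:5]=[C:7]1Br`, the bromo member. Both are five-membered carbon rings with two double bonds and one saturated ring carbon. That carbon, C4, carries a dimethylboryl group. Right next to it sits C7, the carbon with the group that varies: a cyclopropyl ring in one member, a bromine atom in the other. The other neighbour of C4 is C6, a plain ring carbon with one hydrogen.

Drawn with labels, the cyclopropyl case runs `C[B:2](C)[C@H:4]1[CH:6]=[CH:8][CH:5]=[C:7]1C1CC1>>C[B:2](C)[C@@H:6]1[CH:4]=[C:7](C2CC2)[CH:5]=[CH:8]1`. Boron moves across one edge of the ring: B2-C4 breaks and the new bond B2-C6 forms. In the same step C6-C8 and C5-C7 drop to single bonds, while C4-C7 and C8-C5 rise to double bonds. The bromo member does the same thing with bromine on C7. In each product C4 stands between C6, now holding boron, and C7, still holding the varied group. The change therefore sits on an atom next to the breaking bond, and it never bonds to boron itself.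

The forecaster pictured a transition state in which the ring takes on some anion-like character as the carbon-boron bond loosens. It reasoned that bromine on C7 would stabilize that negative charge and would do little for the reactant. The forecaster argued that the cyclopropyl group would donate into the diene of the reactant and give it extra stabilization; it reasoned that such donation would be unhelpful in the transition state. The forecaster concluded that the bromo member would have the lower barrier, and it put a figure on the gap.

Unless something else is named, an energy here is an electronic energy at ωB97M-V/def2-TZVP on geometries from B3LYP-D3(BJ)/def2-SVP in the gas phase, and a barrier is counted from the reactant at its lowest located minimum. As to the order of the two members, the blind forecast that the bromo member would have the lower barrier does not hold: the barrier in electronic energy above the reactant at its lowest located minimum at ωB97M-V/def2-TZVP//B3LYP-D3(BJ)/def2-SVP in the gas phase for the cyclopropyl member, 3.0 kcal/mol, is lower than that for the bromo member, 4.3 kcal/mol. The blind forecast of 1.5 kcal/mol for the gap by which the bromo member would lie below the other, both barriers taken in electronic energy above the reactant at its lowest located minimum at ωB97M-V/def2-TZVP//B3LYP-D3(BJ)/def2-SVP in the gas phase, came out 2.8 kcal/mol too large. Set side by side, the barrier in electronic energy above the reactant at its lowest located minimum at ωB97M-V/def2-TZVP//B3LYP-D3(BJ)/def2-SVP in the gas phase of the cyclopropyl member lies 1.3 kcal/mol below that of the bromo member.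

Now the transition states. The bond to ask about is B2-C4, whose carbon is the neighbour of C7. Then comes B2-C6, on the other side of C4. By bond order is meant the Wiberg bond order in the IAO basis, at B3LYP-D3(BJ)/def2-SVP. For these two bonds the calculation finds that the two members are about the same in the mean share of their change in bond order that the two forming and breaking bonds have made, the share of its change in bond order that B2-C6 has made, the share of its change in bond order that B2-C4 has made and the synchronicity, all at the transition state. On the place of the saddle point along the step, the transition state is central in both members.

Next comes the far end of the step, the product of each member. There the reaction energy in electronic energy between the separate, relaxed molecules of the two sides at ωB97M-V/def2-TZVP//B3LYP-D3(BJ)/def2-SVP in the gas phase for the bromo member, 1.0 kcal/mol, and that for the cyclopropyl member, 0.7 kcal/mol, are about the same. The geometries come with barriers of their own, and there the barrier in electronic energy above the reactant at its lowest located minimum at B3LYP-D3(BJ)/def2-SVP in the gas phase for the cyclopropyl member, 3.6 kcal/mol, is lower than that for the bromo member, 4.7 kcal/mol.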